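`C[Si:3](C)(C)[CH2:7][C:1](C(=O)C(F)(F)F)=[O:2]>>C[Si:3](C)(C)[O:2][C:1](C(=O)C(F)(F)F)=[CH2:7]`

`C[Si:3](C)(C)[CH2:7][C:1](C1CC1)=[O:2]>>C[Si:3](C)(C)[O:2][C:1](C1CC1)=[CH2:7]`

As drawn, from left to right, either reaction is a 1,3-shift of a silyl group from carbon to oxygen.

The single change between the two structures is the group on C1: the trifluoroacetyl member carries a trifluoroacetyl group there, and the cyclopropyl member carries a cyclopropyl ring. Everything else is drawn alike. Each starting molecule is a ketone with C1 as its carbonyl carbon, double-bonded to O2. C1 is also bonded to the methylene carbon C7, and C7 bears a trimethylsilyl group through Si3. In the trifluoroacetyl member, C1 is bonded directly to a second carbonyl carbon, and that carbon carries a trifluoromethyl group. In the cyclopropyl member, C1 is bonded to one carbon of a three-membered ring.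

In both reactions the Si3-O2 bond forms and the Si3-C7 bond breaks. C1-O2 drops to a single bond, and C7-C1 rises to a double bond. The changed group sits on C1, the middle atom of the chain O2, C1, C7, right next to the two atoms that gain and lose a bond to silicon. Its own bond to C1 stays in place. The products are silyl enol ethers: O2 now carries the trimethylsilyl group, C7 is a methylene end, and C1 keeps the trifluoroacetyl group in one member and the cyclopropyl ring in the other.

The kind of energy and the level stay the same throughout: electronic energy, at B3LYP-D3(BJ)/def2-SVP; no structure is optimised anew in the solvent model: the geometries are the gas-phase ones; no lower barrier is named where the two lie within 1.0 kcal/mol; for either member a barrier is the height above the reactant at its lowest located minimum.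

The barriers in the gas phase are 37.2 kcal/mol for the trifluoroacetyl member and 34.1 kcal/mol for the cyclopropyl member; the cyclopropyl member's is the lower by 3.1 kcal/mol.

In a conductor-like polarizable continuum model of acetonitrile, the trifluoroacetyl member has a barrier of 37.5 kcal/mol and the cyclopropyl member one of 35.9 kcal/mol: the cyclopropyl member has the lower barrier, by 1.6 kcal/mol.

The trifluoroacetyl member's barrier moves by +0.3 kcal/mol from the gas phase to the conductor-like model of acetonitrile, the cyclopropyl member's by +1.8 kcal/mol; with its sign, as the cyclopropyl member's barrier less the trifluoroacetyl member's, the gap reads -3.1 kcal/mol and then -1.6 kcal/mol: a move of 1.5 kcal/mol.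

Among 196 counted pairs that 185 reactions of the class form, a gap moves by 0.5 kcal/mol in the median where a barrier moves by 0.8 kcal/mol (sizes alone), and by 0.9 kcal/mol or less in eight pairs of ten; of the 127 pairs whose gap is called in the gas phase, the order in the conductor-like model of acetonitrile is the same in 114, the reverse in none and too close to call in 13; the count takes in this pair too.

Should a further pair of this class come up, carry the gap over from the gas phase to the conductor-like model of acetonitrile unchanged and allow 0.9 kcal/mol, which covers eight cases of ten; against a gap's 0.5 kcal/mol, a barrier's own median move is 0.8 kcal/mol: more, but not twice as much; these numbers leave aside how near the continuum model comes to the truth.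

With 1.5 kcal/mol, the move of this pair's gap lies beyond the allowance of 0.9 kcal/mol; the order of the two holds, with the cyclopropyl member the lower in the gas phase as in the conductor-like model of acetonitrile.

How often such an estimate holds was counted on some computed cases of the class; for further cases it may hold less often.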